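`COC(=O)N[C:4](COC/[CH:2]=[CH:1]/[CH:7]=[CH2:3])=[CH2:6]`

How high is the barrier for this step, and how much does that number depend on the level of theory?

Let us start with the bonds, because everything else hangs on them. Two bonds have to be made: C3-C6 forms, and C2-C4 forms. Nothing breaks outright. C7-C1 rises to a double bond, C3-C7 drops to a single bond, C1-C2 drops to a single bond, and C6-C4 drops to a single bond. You can read all of this off `COC(=O)N[C:4](COC/[CH:2]=[CH:1]/[CH:7]=[CH2:3])=[CH2:6]>>COC(=O)N[C@:4]12COC[C@H:2]1[CH:1]=[CH:7][CH2:3][CH2:6]2`. The nitrogen group on C4 comes through unchanged. The product carries a six-membered carbon ring made of C4, C2, C1, C7, C3 and C6, and a five-membered ring holding the ether oxygen, and these two rings share C2-C4.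

As drawn, from left to right, this step is an intramolecular Diels-Alder reaction.

The saddle point and the minima on both sides were optimised at B3LYP-D3(BJ)/def2-SVP. Every other level here is a single point on those geometries: the energy is worked out anew while the atoms stay where they are. That leaves three open questions. What does each other level do to the barrier? How high is the barrier at each level? And what is the energy of the whole step?

The level is B3LYP-D3(BJ)/def2-SVP in the gas phase and the energies are given in electronic energy, unless something else is named; a barrier is counted from the reactant at its lowest located minimum.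

Take the other levels one at a time, beginning with the differences. For the first of them, set against B3LYP-D3(BJ)/def2-SVP, M06-2X/6-311+G(d,p)//B3LYP-D3(BJ)/def2-SVP raises the barrier, counted from the reactant at its lowest located minimum, by 3.8 kcal/mol, both in electronic energy in the gas phase. Next comes a level that uses the basis set of the geometry's own level: set against B3LYP-D3(BJ)/def2-SVP, PBE0-D3(BJ)/def2-SVP//B3LYP-D3(BJ)/def2-SVP lowers the barrier, counted from the reactant at its lowest located minimum, by 2.2 kcal/mol, both in electronic energy in the gas phase. The last two levels share a functional and differ in basis set. With the first of this pair, set against B3LYP-D3(BJ)/def2-SVP, ωB97X-D/6-311+G(d,p)//B3LYP-D3(BJ)/def2-SVP raises the barrier, counted from the reactant at its lowest located minimum, by 5.4 kcal/mol, both in electronic energy in the gas phase. With the second, set against B3LYP-D3(BJ)/def2-SVP, ωB97X-D/def2-TZVP//B3LYP-D3(BJ)/def2-SVP raises the barrier, counted from the reactant at its lowest located minimum, by 6.5 kcal/mol, both in electronic energy in the gas phase.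

Now for the barriers themselves, level by level, in that same order. Starting from the geometry's own level, the barrier in electronic energy above the reactant at its lowest located minimum in the gas phase, always with the saddle point and the minima on both sides as optimised at B3LYP-D3(BJ)/def2-SVP, comes to 20.3 kcal/mol at B3LYP-D3(BJ)/def2-SVP, 24.1 kcal/mol at M06-2X/6-311+G(d,p), 18.1 kcal/mol at PBE0-D3(BJ)/def2-SVP, 25.7 kcal/mol at ωB97X-D/6-311+G(d,p) and 26.9 kcal/mol at ωB97X-D/def2-TZVP.

What remains is the energy of the whole step, from `C=C/C=C/COCC(=C)NC(=O)OC` to `COC(=O)N[C@@]12CCC=C[C@@H]1COC2`. We begin again at the geometry's own level, where the calculation arrives at a reaction energy in electronic energy between the separate, relaxed molecules of the two sides at B3LYP-D3(BJ)/def2-SVP in the gas phase that comes to -32.3 kcal/mol. The next level gives a reaction energy in electronic energy between the separate, relaxed molecules of the two sides at M06-2X/6-311+G(d,p)//B3LYP-D3(BJ)/def2-SVP in the gas phase that comes to -35.5 kcal/mol. Then comes a reaction energy in electronic energy between the separate, relaxed molecules of the two sides at PBE0-D3(BJ)/def2-SVP//B3LYP-D3(BJ)/def2-SVP in the gas phase that comes to -42.6 kcal/mol. The pair that shares a functional has a reaction energy in electronic energy between the separate, relaxed molecules of the two sides at ωB97X-D/6-311+G(d,p)//B3LYP-D3(BJ)/def2-SVP in the gas phase that comes to -37.7 kcal/mol, and then a reaction energy in electronic energy between the separate, relaxed molecules of the two sides at ωB97X-D/def2-TZVP//B3LYP-D3(BJ)/def2-SVP in the gas phase that comes to -36.2 kcal/mol.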